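The isobutyl member: `CC(C)C[C:1](/[CH:2]=[N:3]/C)=[C:5](C)[CH3:4]>>CC(C)C/[C:1](=[CH:2]/[NH:3]C)[C:5](C)=[CH2:4]`. The cyclobutyl member: `C/[N:3]=[CH:2]/[C:1](C1CCC1)=[C:5](C)[CH3:4]>>C[NH:3]/[CH:2]=[C:1](/C1CCC1)[C:5](C)=[CH2:4]`.

One class holds both reactions shown: taken from left to right as drawn, either one is a [1,5] sigmatropic shift of hydrogen from a methyl group, cis to the imine carbon and facing the lone pair of nitrogen, to the nitrogen of a 1-azadiene, giving a dienamine.

One group separates the two reactions: where the isobutyl member bears an isobutyl group, the cyclobutyl member bears a cyclobutyl group. The isobutyl group is attached through a methylene carbon, whose neighbour carries two methyl groups; the cyclobutyl group is attached through a carbon of a four-membered ring. On the left-hand side of both reactions stands the azadiene, with N3 bearing a methyl group, C2 as its imine carbon, C1 joined to C2, and C5 bearing C4, a methyl carbon with H4 among its hydrogens, and a further methyl group. On the right-hand side stands the dienamine, with the former H4 now on N3 and C4 as a terminal methylene carbon. In both members H4-N3 forms and H4-C4 breaks. C2-N3 and C5-C1 each drop to a single bond, while C4-C5 and C1-C2 each rise to a double bond. On each side the changed group sits on C1, an atom whose bonds change; N3, C4 and H4 lie further off.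

Reaction energies are ranked with their signs, the more negative being the lower, and not ranked at 1.0 kcal/mol or less apart; at neither level is a structure relaxed again: reactants and products stand as optimised at B3LYP-D3(BJ)/def2-SVP; either member's reaction energy is a difference between the reactant and the product, each at its lowest located minimum: right-hand side less left-hand side; what is compared throughout is the electronic reaction energy in the gas phase. Taken at B3LYP-D3(BJ)/def2-SVP, the reaction energy is 4.6 kcal/mol in the isobutyl member's case and 1.5 kcal/mol in the cyclobutyl member's: the cyclobutyl member is lower in reaction energy by 3.1 kcal/mol. The reaction energies at B3LYP-D3(BJ)/def2-TZVP are 4.6 kcal/mol (the isobutyl member) and 1.4 kcal/mol (the cyclobutyl member); the two differ by 3.2 kcal/mol, with the cyclobutyl member the lower. Run the cyclobutyl member's reaction forwards and the isobutyl member's backwards, on paper: the energy of that exchange is the cyclobutyl member's reaction energy less the isobutyl member's. As the level changes, the isobutyl member's reaction energy shifts by 0.0 kcal/mol, the cyclobutyl member's by -0.1 kcal/mol; that takes the difference from -3.1 kcal/mol to -3.2 kcal/mol: a change of 0.1 kcal/mol. In this class, where 57 pairs of 46 reactions are counted, one reaction energy shifts by 0.3 kcal/mol and a pair's difference by 0.2 kcal/mol (median sizes); in eight pairs out of ten the difference changes by 0.8 kcal/mol at most; 50 pairs can be ranked at B3LYP-D3(BJ)/def2-SVP, and at B3LYP-D3(BJ)/def2-TZVP the ranking is unchanged in 46, reversed in none and lost, as too close, in 4; this pair was itself counted. Looking ahead to the next pair of this class, estimate the difference at B3LYP-D3(BJ)/def2-TZVP by the one at B3LYP-D3(BJ)/def2-SVP; eight times out of ten the two lie within 0.8 kcal/mol; the lower member stays the lower in 46 of 50 pairs that can be ranked; single reaction energies are shifted more, but less than twice as much: 0.3 kcal/mol against 0.2 kcal/mol in the median; agreement between the two settings is counted; the accuracy of either level is a separate matter. For this pair the rule is off by 0.1 kcal/mol, a miss within the 0.8 kcal/mol that covers eight pairs in ten; and the cyclobutyl member keeps the lower reaction energy from B3LYP-D3(BJ)/def2-SVP to B3LYP-D3(BJ)/def2-TZVP.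

How often such an estimate holds was counted on some computed cases of the class; for further cases it may hold less often.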